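On the left of `CS[C@H]1[C@H](C)[C@@H:9]2[CH:1]=[CH:7][C@H:5]1[C:3](=O)[O:2]2>>O=[C:3]=[O:2].CS[C@H]1[C@H](C)[CH:9]=[CH:1][CH:7]=[CH:5]1`, C5 and C9 are the two bridgeheads, and each has a substituted carbon next door: the neighbour of C5 carries a methylthio group, the neighbour of C9 a methyl group.

As drawn, from left to right, this step is a retro-Diels-Alder loss of carbon dioxide from the bicyclic adduct of a 2-pyrone and an alkene.

The starting material `CS[C@H]1[C@H](C)[C@@H:9]2[CH:1]=[CH:7][C@H:5]1[C:3](=O)[O:2]2` is one molecule with three bridges of two atoms each between C5 and C9. One bridge is the alkene pair C1 and C7, with C7 on C5 and C1 on C9. Another is the cyclic ester unit, with the carbonyl carbon C3 on C5 and the ring oxygen O2 on C9. The third is the pair of carbons that bear the methylthio and methyl groups. C5 and C9 each carry one hydrogen.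

On the right stand two molecules: carbon dioxide `O=[C:3]=[O:2]`, built from C3, O2 and the carbonyl oxygen, and the ring `CS[C@@H]1[CH:5]=[CH:7][CH:1]=[CH:9][C@H]1C`, with six carbons and two carbon-carbon double bonds. C5-C3 breaks, and C9-O2 breaks. C5-C7 rises to a double bond, and C1-C9 rises to a double bond, while C7-C1 drops to a single bond. O2-C3 rises to a double bond. The four atoms C5, C7, C1 and C9 make up the diene of the ring product.

Only the level of the energy changes: the geometries are those of B3LYP-D3(BJ)/def2-SVP; each reaction energy is taken between the separate, relaxed molecules of the two sides; the comparison is of electronic energies in the gas phase.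

This step's reaction energy reads -10.6 kcal/mol at B3LYP/def2-SVP and -4.9 kcal/mol at B3LYP-D3(BJ)/def2-SVP; the shift is +5.7 kcal/mol.

Among the 384 steps counted for this class, the shift has its median at +6.2 kcal/mol; +5.5 kcal/mol to +7.2 kcal/mol holds eight of ten; this step, one of those counted, lies inside that span.

For a further step of this class, the reaction energy at B3LYP-D3(BJ)/def2-SVP is estimated as the one at B3LYP/def2-SVP plus 6.2 kcal/mol; the margin is 1.0 kcal/mol (how far the span above reaches from its median); what the margin covers is the shift's spread among the counted steps, not the error of either level.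

Applied to this step, the rule turns -10.6 kcal/mol into -4.4 kcal/mol (plus 6.2 kcal/mol); the calculation at B3LYP-D3(BJ)/def2-SVP has -4.9 kcal/mol; the difference, 0.5 kcal/mol, is inside the margin.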